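The question: for the step `Br[C:7]#[N+:5][O-:3].C/[CH:2]=[CH:4]\c1ccc(C(F)(F)F)cc1>>C[C@@H:2]1[O:3][N:5]=[C:7](Br)[C@@H:4]1c1ccc(C(F)(F)F)cc1`, how far does the barrier differ from level to level when the structures stay the same?

Two bonds have to be made, C7-C4 and O3-C2, and no bond has to be broken outright. C4-C2 drops to a single bond, and C7-N5 is drawn triple on the left and double on the right. C4 carries the benzene ring with the trifluoromethyl group, C2 carries the methyl group, and C7 carries the bromine atom. C7 and O3 are the two ends of the chain C7, N5, O3, and C4 and C2 are the two carbons of the double bond on the left.

The step drawn here, read from left to right, is a 1,3-dipolar cycloaddition of a nitrile oxide to an alkene.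

The saddle point, where the reacting atoms form a ring of five atoms, and the minima on both sides were optimised at B3LYP-D3(BJ)/def2-SVP in gas phase. Every other level here is a single point on those geometries. What does going to each of the other levels do to the barrier? How high is the barrier at each of them? And how much energy separates the two sides of the step at each level?

Unless something else is named, an energy here is an electronic energy at B3LYP-D3(BJ)/def2-SVP in the gas phase and a barrier is counted from the separated molecules.

Take the shifts in turn, one functional after another and one basis set after another. The first single point keeps the basis set of the optimisation. With B3LYP-D3(BJ)/def2-SVP as the reference, B3LYP/def2-SVP//B3LYP-D3(BJ)/def2-SVP gives a barrier, counted from the separated molecules, that is 8.7 kcal/mol higher, in electronic energy in the gas phase. The next two levels share one functional and differ in basis set. With B3LYP-D3(BJ)/def2-SVP as the reference, M06-2X/6-31G(d)//B3LYP-D3(BJ)/def2-SVP gives a barrier, counted from the separated molecules, that is 4.2 kcal/mol higher, in electronic energy in the gas phase. The second of this pair has the other basis set. With B3LYP-D3(BJ)/def2-SVP as the reference, M06-2X/def2-TZVP//B3LYP-D3(BJ)/def2-SVP gives a barrier, counted from the separated molecules, that is 8.4 kcal/mol higher, in electronic energy in the gas phase. The last level keeps that basis set and changes the functional. With B3LYP-D3(BJ)/def2-SVP as the reference, PBE0-D3(BJ)/def2-TZVP//B3LYP-D3(BJ)/def2-SVP gives a barrier, counted from the separated molecules, that is 2.6 kcal/mol higher, in electronic energy in the gas phase.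

Now the barriers themselves, in the same order of levels. The calculation's reference for all these shifts is a 5.1 kcal/mol barrier in electronic energy above the separated molecules at B3LYP-D3(BJ)/def2-SVP in the gas phase. For the saddle point, the first single point gives a 13.8 kcal/mol barrier in electronic energy above the separated molecules at B3LYP/def2-SVP//B3LYP-D3(BJ)/def2-SVP in the gas phase. The pair that shares a functional opens with a 9.3 kcal/mol barrier in electronic energy above the separated molecules at M06-2X/6-31G(d)//B3LYP-D3(BJ)/def2-SVP in the gas phase. That pair closes with a 13.5 kcal/mol barrier in electronic energy above the separated molecules at M06-2X/def2-TZVP//B3LYP-D3(BJ)/def2-SVP in the gas phase. The last single point yields a 7.7 kcal/mol barrier in electronic energy above the separated molecules at PBE0-D3(BJ)/def2-TZVP//B3LYP-D3(BJ)/def2-SVP in the gas phase.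

The two sides of the step remain, the separate reactants on the left and the ring on the right. The optimised minima come out with a reaction energy of -50.8 kcal/mol in electronic energy between the separate, relaxed molecules of the two sides at B3LYP-D3(BJ)/def2-SVP in the gas phase. The first single point on them gives a reaction energy of -42.5 kcal/mol in electronic energy between the separate, relaxed molecules of the two sides at B3LYP/def2-SVP//B3LYP-D3(BJ)/def2-SVP in the gas phase. The pair that shares a functional starts from a reaction energy of -62.3 kcal/mol in electronic energy between the separate, relaxed molecules of the two sides at M06-2X/6-31G(d)//B3LYP-D3(BJ)/def2-SVP in the gas phase. Its second member has a reaction energy of -54.0 kcal/mol in electronic energy between the separate, relaxed molecules of the two sides at M06-2X/def2-TZVP//B3LYP-D3(BJ)/def2-SVP in the gas phase. The last single point stands at a reaction energy of -55.1 kcal/mol in electronic energy between the separate, relaxed molecules of the two sides at PBE0-D3(BJ)/def2-TZVP//B3LYP-D3(BJ)/def2-SVP in the gas phase.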